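In `[H]/N=[N+:7](/[C:3]([NH-:4])=[CH2:2])[CH3:9]` the carbon C9 is bonded to N7, the nitrogen that bears the formal positive charge. Two atoms along, by way of C3, stands N4 with the formal negative charge. In `[H]/N=[N:7]/[C:3]([NH:4][CH3:9])=[CH2:2]` the same carbon is bonded to N4, and neither nitrogen is drawn with a charge. So C9-N7 breaks and C9-N4 forms, inside one molecule. Which other reactions change the same bonds, and can they say something about the height of this barrier?

By what are such reactions gathered, and how many have been counted? What makes these reactions one class: C9-N4 forms, C9-N7 breaks, and N4-C3 and C3-C2 change their bond order; one reactant molecule; the RGD1 data set, computed anew at B3LYP-D3(BJ)/def2-SVP. Nothing else is shared by rule. The numbers of the class are counted over 38 of the reactions of this class from the RGD1 data set that we have computed anew, each with a path of our own that joins its two ends.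

Before an energy is named, its meaning has to be fixed: unless something else is named, an energy here is an electronic energy at ωB97M-V/def2-TZVP on geometries from B3LYP-D3(BJ)/def2-SVP in the gas phase, and a barrier is counted from the minimum at the reactant end of the path.

How high do the barriers of the class lie? The middle of the collection is a median barrier of the class of 57.8 kcal/mol in electronic energy above the minimum at the reactant end of the path. Toward the upper end stands a 90th-percentile barrier of the class of 72.7 kcal/mol. The reaction energies of the same collection have their middle at a median reaction energy of the class of 20.4 kcal/mol in electronic energy.

What does the card say for the present case when this reaction is kept out of the count? Here the class card's estimate of 58.4 kcal/mol for the barrier in electronic energy above the minimum at the reactant end of the path at ωB97M-V/def2-TZVP//B3LYP-D3(BJ)/def2-SVP in the gas phase, made without this reaction, came out 15.8 kcal/mol too high.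

How good is such an estimate over the collection itself? The test gives a mean absolute error of 16.0 kcal/mol for the card's own estimate of the barrier in electronic energy (the median of the other members), each member left out in turn. By the same test, for 11% of the members the left-out estimate lies within two kcal/mol of the calculated barrier.

What does this reaction's own path show? For the transfer of C9 the calculation finds a 42.6 kcal/mol barrier in electronic energy above the minimum at the reactant end of the path at ωB97M-V/def2-TZVP//B3LYP-D3(BJ)/def2-SVP in the gas phase. From one end of the path to the other it comes to a reaction energy of -41.3 kcal/mol in electronic energy between the minima at the two ends of the path at ωB97M-V/def2-TZVP//B3LYP-D3(BJ)/def2-SVP in the gas phase.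

Where along its path does the saddle point stand? In the calculation, this is a central transition state.

The lengths remain. How close does C9 stay to its two nitrogen partners at the saddle points of the class? At the short end of the collection one finds a 10th-percentile C9-N4 length of 1.57 Å at the transition states of the class and a 10th-percentile C9-N7 length of 1.58 Å.

What did the card give for the two bonds of this reaction? For the new bond, the class card's estimate of 1.72 Å for C9-N4 at the transition state, made without this reaction, came out 0.52 Å too short. For the old bond, the class card's estimate of 1.74 Å for C9-N7 at the transition state, made without this reaction, came out 0.31 Å too short.

The optimised saddle point of this reaction has lengths of 2.24 Å for C9-N4 and 2.05 Å for C9-N7 at the transition state. Which of the two nitrogen atoms is nearer to C9 there? In the optimised geometry, C9-N7 at the transition state, 2.05 Å, is shorter than C9-N4, 2.24 Å.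

A length alone does not tell how far a bond has changed, and for that question bond orders are Wiberg bond orders in the IAO basis, at B3LYP-D3(BJ)/def2-SVP. Which of the two bonds has come further at the saddle point? By this count, at the transition state, C9-N7 is further along than C9-N4.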